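I look at the drawing first: `CCS[C@@H]1C[C@:5]2(C(=O)OC)[CH:3]=[CH:8][C@H:4]1[O:7][C:9]2=O>>CCS[C@@H]1C[C:5](C(=O)OC)=[CH:3][CH:8]=[CH:4]1.O=[C:9]=[O:7]`. C5 is a quaternary carbon. It bears the ester group, C9, C3 and the ring methylene. C4 bears O7 and sits next to the carbon with the ethylthio group. C3 and C8 are joined by the ring double bond. O7 and C9 form a two-atom lactone bridge from C4 to C5, and C9 carries the carbonyl oxygen. The carbon ring has six atoms.

The step drawn here, read from left to right, is a retro-Diels-Alder loss of carbon dioxide from the bicyclic adduct of a 2-pyrone and an alkene.

I commit to the bond list now. Two bonds break: C5-C9 and C4-O7. C9 and O7 leave as carbon dioxide, and O7-C9 rises to a double bond. C5-C3 rises to a double bond. C8-C4 rises to a double bond. C3-C8 drops to a single bond.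

I fix one term here. By bond order is meant the Wiberg bond order in the IAO basis, by charge the IAO charge.

What would a forecaster say from the structures alone? The forecaster reasoned that the extrusion would be a concerted process with a single transition state and no intermediate. It thought C4-O7 the weaker of the two breaking bonds. It reasoned that carbon-carbon bonds would lag behind carbon-oxygen bonds in this fragmentation. It expected C4-O7 to be more advanced at the transition state. The forecaster judged that the transition state would be central because both bonds would be stretched and the diene only partly formed. The forecaster guessed a barrier from the moderate heating that it thought this lactone would need.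

Now I turn to the calculation. I need its conventions before any energy. Barriers are counted from the minimum at the reactant end of the path; unless something else is named they are given in electronic energy, in the gas phase, at B3LYP-D3(BJ)/def2-SVP.

C4-O7 and C5-C9 are the two bonds I watch. At 4% of the stretch of the path in which the bonds change the electronic energy at B3LYP-D3(BJ)/def2-SVP in the gas phase is 7.3 kcal/mol above the minimum at the reactant end of the path, with C5-C9 at 1.55 Å (bond order 0.88), C4-O7 at 1.63 Å (0.79).

Where does the transition state lie? The transition state comes at 49% of the stretch of the path in which the bonds change. The blind forecast that the transition state would be central holds: the two breaking bonds have made 52% of their change in bond order at the transition state, on average: by that measure (under 40% early, over 60% late) it is central; where it lies on the way, in per cent of the stretch, is another measure.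

How high is the climb? The calculation gives a 32.8 kcal/mol barrier in electronic energy above the minimum at the reactant end of the path at ωB97M-V/def2-TZVP//B3LYP-D3(BJ)/def2-SVP in the gas phase. The path itself has a 25.7 kcal/mol barrier in electronic energy above the minimum at the reactant end of the path at B3LYP-D3(BJ)/def2-SVP in the gas phase. The blind forecast of 31.0 kcal/mol for the barrier in electronic energy above the minimum at the reactant end of the path at B3LYP-D3(BJ)/def2-SVP in the gas phase came out 5.3 kcal/mol too high.

Do the two bonds change together or one after the other? C4-O7 reaches half of its change at 37% of the stretch of the path in which the bonds change, and C5-C9 reaches half of its change at 58% of that stretch. At the transition state, C5-C9 is less advanced than C4-O7. On the sequence, the blind forecast that C4-O7 would change before C5-C9 along the path holds: along the path C5-C9 lags behind C4-O7.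

How many stages does the path have? The forecast that the path would run in one stage holds: the path runs in one stage.

I look once more at C5-C9 and C4-O7. At 51% of the stretch of the path in which the bonds change the electronic energy at B3LYP-D3(BJ)/def2-SVP in the gas phase is 25.6 kcal/mol above the minimum at the reactant end of the path, with C5-C9 at 1.82 Å (bond order 0.55), C4-O7 at 2.14 Å (0.27). The point at 51% of that stretch is not the path's end: its energy stands 44.5 kcal/mol above the minimum at the product end of the path. For the step I note a -18.9 kcal/mol reaction energy in electronic energy between the minima at the two ends of the path at B3LYP-D3(BJ)/def2-SVP in the gas phase.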